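I start from the drawing: `FC(F)(F)[C:8]#[N+:5][S-:4].CC(=O)[C:9]#[CH:6]>>CC(=O)[c:9]1[s:4][n:5][c:8](C(F)(F)F)[cH:6]1`. A trifluoromethyl group sits on C8. S4 carries the formal negative charge and N5 the formal positive one. An acetyl group sits on C9, and C6 carries the only hydrogen of the triple bond. Two bonds form: C8-C6 and S4-C9. S4 and N5 stay bonded. I count five atoms in the product ring. The step drawn here, read from left to right, is a 1,3-dipolar cycloaddition of a nitrile sulfide to an alkyne.

What would one expect from these structures? The forecaster reasoned that the trifluoromethyl group would make C8 more electrophilic. It reasoned that the acetyl group would pull density from the triple bond. The forecaster judged this a partly mismatched pairing of two electron-poor molecules. That mismatch should keep the barrier from being very low. A fragile, high-energy dipole should still react readily with an alkyne. For the energy of the whole step, the forecaster reasoned that two pi bonds would be traded for two sigma bonds and a stabilised ring. It expected the fragile dipole to push the reaction energy further down.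

Now I need a convention. Unless something else is named, an energy here is an electronic energy at ωB97M-V/def2-TZVP on geometries from B3LYP-D3(BJ)/def2-SVP in the gas phase, and a barrier is counted from the separated molecules. I commit to a plain starting value: the saddle point lies at a barrier of 4.5 kcal/mol in electronic energy above the separated molecules at ωB97M-V/def2-TZVP//B3LYP-D3(BJ)/def2-SVP in the gas phase. The blind forecast of 13.0 kcal/mol for the barrier in electronic energy above the separated molecules at ωB97M-V/def2-TZVP//B3LYP-D3(BJ)/def2-SVP in the gas phase came out 8.5 kcal/mol too high.

That is one number of several, so I climb through the kinds of energy. The calculation next offers a barrier of 5.2 kcal/mol in electronic energy with zero-point energy above the separated molecules at ωB97M-V/def2-TZVP//B3LYP-D3(BJ)/def2-SVP in the gas phase. I move on to a barrier of 4.9 kcal/mol in enthalpy above the separated molecules at ωB97M-V/def2-TZVP//B3LYP-D3(BJ)/def2-SVP in the gas phase. The free energy of activation is the gap in free energy between the saddle point and the chosen starting state. Here I write down a barrier of 17.1 kcal/mol in free energy (harmonic, 1 atm) above the separated molecules at ωB97M-V/def2-TZVP//B3LYP-D3(BJ)/def2-SVP in the gas phase. Treating the low modes differently brings me to a barrier of 17.8 kcal/mol in free energy (low modes after Grimme, 1 atm) above the separated molecules at ωB97M-V/def2-TZVP//B3LYP-D3(BJ)/def2-SVP in the gas phase. The standard state comes next, and I note a barrier of 15.2 kcal/mol in free energy (harmonic, 1 M) above the separated molecules at ωB97M-V/def2-TZVP//B3LYP-D3(BJ)/def2-SVP in the gas phase. Both choices at once leave me with a barrier of 15.9 kcal/mol in free energy (low modes after Grimme, 1 M) above the separated molecules at ωB97M-V/def2-TZVP//B3LYP-D3(BJ)/def2-SVP in the gas phase.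

Where does the count begin? A second zero carries a barrier of 10.2 kcal/mol in electronic energy above the complex of the two partners at ωB97M-V/def2-TZVP//B3LYP-D3(BJ)/def2-SVP in the gas phase. On the same zero I find a barrier of 11.7 kcal/mol in free energy (harmonic, 1 atm) above the complex of the two partners at ωB97M-V/def2-TZVP//B3LYP-D3(BJ)/def2-SVP in the gas phase.

Now I follow the path to its end. The two minima are separated by a reaction energy in electronic energy between the minima at the two ends of the path at ωB97M-V/def2-TZVP//B3LYP-D3(BJ)/def2-SVP in the gas phase that comes to -96.4 kcal/mol. I also note a reaction energy in electronic energy between the minima at the two ends of the path at B3LYP-D3(BJ)/def2-SVP in the gas phase that comes to -87.7 kcal/mol. The relaxed molecules show a reaction energy in electronic energy between the separate, relaxed molecules of the two sides at ωB97M-V/def2-TZVP//B3LYP-D3(BJ)/def2-SVP in the gas phase that comes to -102.0 kcal/mol. The blind forecast of -68.0 kcal/mol for the reaction energy in electronic energy between the separate, relaxed molecules of the two sides at ωB97M-V/def2-TZVP//B3LYP-D3(BJ)/def2-SVP in the gas phase came out 34.0 kcal/mol too high.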